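`C[C:7]1=[C:2](C)[C@H:6](Oc2ccccc2)[C:9]1=O`

Start with what the drawing alone can vouch for. Four carbons make up the ring: C7, C2, C6 and C9. C9 carries the carbonyl oxygen, C6 carries a phenoxy group and one hydrogen, and C7 and C2, joined by the ring double bond, carry one methyl group each. The step in question is `C[C:7]1=[C:2](C)[C@H:6](Oc2ccccc2)[C:9]1=O>>C[C:7](/[C:2](C)=[CH:6]\Oc1ccccc1)=[C:9]=O`.

The step drawn here, read from left to right, is an electrocyclic ring opening of a cyclobutenone to a vinylketene.

What has to change? C9-C6 breaks, and no bond forms. As drawn, C2-C6 rises to a double bond, C7-C2 drops to a single bond and C9-C7 rises to a double bond.

How high should the barrier be? The forecaster reasoned that a donor oxygen on C6 would prefer to rotate outward during the opening. It reasoned that the phenoxy group in the product stands cis to C7 and that the oxygen must therefore have rotated inward. That path should carry an electronic penalty on top of the intrinsic barrier. The forecaster concluded that the barrier would lie clearly above that of a plain cyclobutenone opening. And the end of the step? The forecaster expected the gain from opening the four-membered ring to be roughly balanced by the weaker bonding in a conjugated vinylketene. It judged the inward phenoxy arrangement to be the less stable isomer, and it concluded that the step should be uphill.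

Before any number, what exactly is being counted? Barriers are counted from the reactant at its lowest located minimum; unless something else is named they are given in electronic energy, in the gas phase, at ωB97M-V/def2-TZVP//B3LYP-D3(BJ)/def2-SVP. For the bare climb to the saddle point, the calculation finds a 38.6 kcal/mol barrier in electronic energy above the reactant at its lowest located minimum at ωB97M-V/def2-TZVP//B3LYP-D3(BJ)/def2-SVP in the gas phase. The blind forecast of 33.0 kcal/mol for the barrier in electronic energy above the reactant at its lowest located minimum at ωB97M-V/def2-TZVP//B3LYP-D3(BJ)/def2-SVP in the gas phase lies 5.6 kcal/mol under the calculated value.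

Is that bare figure the one to quote? Zero-point energy is the vibrational energy that a molecule keeps even in its lowest state, and the minimum and the saddle point each have their own. With this term included, the count arrives at a 36.6 kcal/mol barrier in electronic energy with zero-point energy above the reactant at its lowest located minimum at ωB97M-V/def2-TZVP//B3LYP-D3(BJ)/def2-SVP in the gas phase. Enthalpy brings a 36.7 kcal/mol barrier in enthalpy above the reactant at its lowest located minimum at ωB97M-V/def2-TZVP//B3LYP-D3(BJ)/def2-SVP in the gas phase. What does free energy do to it? Going from electronic energy to free energy (harmonic, 1 atm) at B3LYP-D3(BJ)/def2-SVP in the gas phase lowers the barrier, counted from the reactant at its lowest located minimum, by 2.0 kcal/mol. The harmonic treatment comes to a 36.6 kcal/mol barrier in free energy (harmonic, 1 atm) above the reactant at its lowest located minimum at ωB97M-V/def2-TZVP//B3LYP-D3(BJ)/def2-SVP in the gas phase. Treating the low modes after Grimme yields a 36.6 kcal/mol barrier in free energy (low modes after Grimme, 1 atm) above the reactant at its lowest located minimum at ωB97M-V/def2-TZVP//B3LYP-D3(BJ)/def2-SVP in the gas phase. For the other standard state the two treatments stand at a 36.6 kcal/mol barrier in free energy (harmonic, 1 M) above the reactant at its lowest located minimum at ωB97M-V/def2-TZVP//B3LYP-D3(BJ)/def2-SVP in the gas phase and a 36.6 kcal/mol barrier in free energy (low modes after Grimme, 1 M) above the reactant at its lowest located minimum at ωB97M-V/def2-TZVP//B3LYP-D3(BJ)/def2-SVP in the gas phase.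

From where should the count begin? The path has a minimum of its own at the reactant end, and from that point the saddle point has a 38.6 kcal/mol barrier in electronic energy above the minimum at the reactant end of the path at ωB97M-V/def2-TZVP//B3LYP-D3(BJ)/def2-SVP in the gas phase.

Where does the step lead? The path has a reaction energy of 2.1 kcal/mol in electronic energy between the minima at the two ends of the path at B3LYP-D3(BJ)/def2-SVP in the gas phase. It also has a reaction energy of 5.0 kcal/mol in electronic energy between the minima at the two ends of the path at ωB97M-V/def2-TZVP//B3LYP-D3(BJ)/def2-SVP in the gas phase. The step shows a reaction energy of 5.0 kcal/mol in electronic energy between the separate, relaxed molecules of the two sides at ωB97M-V/def2-TZVP//B3LYP-D3(BJ)/def2-SVP in the gas phase. The blind forecast of 6.0 kcal/mol for the reaction energy in electronic energy between the separate, relaxed molecules of the two sides at ωB97M-V/def2-TZVP//B3LYP-D3(BJ)/def2-SVP in the gas phase lies 1.0 kcal/mol over the calculated value and counts as a hit.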